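How high is the barrier when this cyano diene meets this cyclopropyl aldehyde, and what margin should I keep for a further step of the same class?

Let us start with the groups at the reacting atoms. In the diene `N#C[C:4]([CH:5]=[CH2:6])=[CH2:8]`, the cyano group sits on the inner carbon C4, which also carries the methylene end C8; the neighbouring inner carbon C5 carries one hydrogen and the methylene end C6. In the aldehyde `C1CC1[CH:7]=[O:3]`, the carbonyl carbon C7 carries a hydrogen and a cyclopropyl group and is double-bonded to O3. The whole reaction as drawn is `N#C[C:4]([CH:5]=[CH2:6])=[CH2:8].C1CC1[CH:7]=[O:3]>>N#C[C:4]1=[CH:5][CH2:6][O:3][C@H:7](C2CC2)[CH2:8]1`. The step drawn here, read from left to right, is a hetero-Diels-Alder reaction of a diene with a heterodienophile.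

Two new sigma bonds appear: C8-C7 forms, and C6-O3 forms. C7-O3 drops to a single bond. C8-C4 drops to a single bond, C5-C6 drops to a single bond, and C4-C5 rises to a double bond. What is new in the product `N#C[C:4]1=[CH:5][CH2:6][O:3][C@H:7](C2CC2)[CH2:8]1` is a six-membered ring of five carbons and one oxygen, in which the cyano group stands on the alkene carbon C4 and C7 is a stereocentre bearing O3, C8, hydrogen and cyclopropyl.

B3LYP-D3(BJ)/def2-SVP, gas phase, for energies, geometries and harmonic frequencies alike; in this class two molecules meet at the saddle point, and both barriers count from the separated molecules. No vibration is ever at rest; what all of them keep at absolute zero is the zero-point energy, and its change enters the barrier. In electronic energy the barrier is 23.0 kcal/mol, with zero-point energy 24.7 kcal/mol: this step's correction comes to +1.7 kcal/mol. In the 630 steps counted for this class the median correction is +2.0 kcal/mol, four in five from +1.4 kcal/mol to +2.5 kcal/mol; this step's correction lies inside that range. To estimate a further step of this class, add 2.0 kcal/mol to its electronic barrier and expect to be within 0.6 kcal/mol, as for at least four in five counted steps. Tried on this step: 23.0 kcal/mol and 2.0 kcal/mol add up to 25.0 kcal/mol; the calculation gives 24.7 kcal/mol: 0.3 kcal/mol off, inside the margin.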